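A: Start from the drawing, `C/[CH:8]=[CH:2]/[CH2:9][CH2:7]/[CH:5]=[CH:6]/Br`. It is a chain with two carbon-carbon double bonds, C8-C2 and C5-C6, joined through the two methylene carbons C9 and C7. A methyl group sits on C8 and a bromine atom on C6. Both substituents are on the outer alkene carbons.

B: And the product?

A: `C[C@H:8]([CH:2]=[CH2:9])[C@@H:6](Br)[CH:5]=[CH2:7]`. C8-C6 forms, so the methyl-bearing carbon and the bromine-bearing carbon become neighbours. C9-C7 breaks. C8-C2 drops to a single bond, and C5-C6 drops to a single bond. C2-C9 rises to a double bond, and C7-C5 rises to a double bond. The six reacting atoms make a ring of six at the transition state, and the shape on this path is the boat.

B: What would somebody say from the structures alone?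

A: The forecaster reasoned that six electrons shifting around one closed ring should give a single transition state and no intermediate. It reasoned that the bromine could steady radical-like character at C6, and it thought the methyl group would act as a weak donor at C8. The forecaster argued that both effects would push the transition state toward two allyl fragments, so the cleavage of the central bond should run ahead of the new bond.

B: Its position and its height?

A: The forecaster judged the reaction to be roughly thermoneutral, so the transition state should sit around the middle of the path. It expected the boat to cost more than a chair of the unsubstituted diene, and it reasoned upward from that chair value to its barrier.

B: Then walk the path. State the conventions before any value.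

A: For the energies, the level is B3LYP-D3(BJ)/def2-SVP in the gas phase and the energies are given in electronic energy, unless something else is named; a barrier is counted from the minimum at the reactant end of the path. For the bonds, bond orders are Wiberg bond orders in the IAO basis. Look at the two sigma bonds on the reactant side of the summit: 25% into the stretch of the path in which the bonds change, the electronic energy at B3LYP-D3(BJ)/def2-SVP in the gas phase stands at 32.8 kcal/mol above the minimum at the reactant end of the path; C8-C6 is 2.52 Å long (bond order 0.11), C9-C7 is 2.02 Å long (0.69).

B: Where is the summit itself?

A: In the calculation the transition state lies at 49% of the stretch of the path in which the bonds change. On its location, the blind forecast that the transition state would be central holds: judged by how far the bond changes have come, the transition state is central.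

B: How high is it?

A: The climb comes out as a 41.0 kcal/mol barrier in electronic energy above the minimum at the reactant end of the path at B3LYP-D3(BJ)/def2-SVP in the gas phase. A single-point energy on the same geometry gives a 48.7 kcal/mol barrier in electronic energy above the minimum at the reactant end of the path at ωB97M-V/def2-TZVP//B3LYP-D3(BJ)/def2-SVP in the gas phase. Regarding the height, the blind forecast of 40.0 kcal/mol for the barrier in electronic energy above the minimum at the reactant end of the path at B3LYP-D3(BJ)/def2-SVP in the gas phase was 1.0 kcal/mol too low, which counts as a hit.

B: Now the same two bonds beyond the summit.

A: Here the pair C8-C6 and C9-C7 stands like this: 73% into the stretch of the path in which the bonds change, the electronic energy at B3LYP-D3(BJ)/def2-SVP in the gas phase stands at 34.3 kcal/mol above the minimum at the reactant end of the path; C8-C6 is 2.00 Å long (bond order 0.68), C9-C7 is 2.56 Å long (0.09).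

B: Which of the two moves when?

A: Two midpoints answer that: C9-C7 is half changed at 38% of the stretch of the path in which the bonds change, and C8-C6 is half changed at 58% of that stretch. As to the sequence, the blind forecast that C9-C7 would change before C8-C6 along the path holds: along the path C9-C7 changes before C8-C6.

B: Is there any pause between them?

A: The forecast that the path would run in one stage holds: along the path the bonds change in one stage.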